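Question: what does "the barrier" mean for the cycloaddition of `Cl[c:1]1[cH:3][cH:7][cH:4]o1` to `O=C1[CH:8]=[CH:9]C(=O)C(F)=C1`, and which numbers may carry that name?

Answer. Two bonds have to be made: C1-C8 forms and C4-C9 forms. In the furan ring, C1-C3 drops to a single bond and C7-C4 drops to a single bond, while C3-C7 rises to a double bond. In the quinone, C8-C9 drops to a single bond. C1 bears the chlorine, and C4 is the other carbon next to the ring oxygen. C9 stands next to the carbonyl group that adjoins the fluorine-bearing carbon, and C8 next to the other carbonyl group. The labelled equation is `Cl[c:1]1o[cH:4][cH:7][cH:3]1.O=C1C=C(F)C(=O)[CH:9]=[CH:8]1>>O=C1C=C(F)C(=O)[C@H:9]2[C@H:4]3O[C@:1](Cl)([CH:3]=[CH:7]3)[C@@H:8]12`. At the transition state the reacting atoms form a ring of six atoms, and its shape is exo.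

One saddle point is at hand, yet several questions remain open. From which starting point is its height counted? How high does it stand from each? What do other levels of theory give on the same geometries?

A convention comes before any energy: unless something else is named, an energy here is an electronic energy at ωB97M-V/def2-TZVP on geometries from B3LYP-D3(BJ)/def2-SVP in the gas phase, and a barrier is counted from the separated molecules. On that convention the calculation finds a 15.5 kcal/mol barrier in electronic energy above the separated molecules at ωB97M-V/def2-TZVP//B3LYP-D3(BJ)/def2-SVP in the gas phase.

What does the count give from the other starting point? The same saddle point then shows a 22.1 kcal/mol barrier in electronic energy above the complex of the two partners at ωB97M-V/def2-TZVP//B3LYP-D3(BJ)/def2-SVP in the gas phase.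

How far apart do the two zeros lie at the level of the geometry itself? There, counted from the complex of the two partners the barrier in electronic energy at B3LYP-D3(BJ)/def2-SVP in the gas phase is 9.0 kcal/mol higher than counted from the separated molecules. One caution: in a basis of this size each partner borrows the other's basis functions once the two are close, which lowers the complex and the transition state by a few kcal/mol against the separated molecules (basis-set superposition).

Now the level is varied while the geometries stay fixed: with the saddle point and the minima on both sides kept as optimised at B3LYP-D3(BJ)/def2-SVP, the barrier in electronic energy above the separated molecules in the gas phase comes to 12.4 kcal/mol at B3LYP-D3(BJ)/def2-SVP, 12.7 kcal/mol at M06-2X/6-31G(d), 8.1 kcal/mol at PBE0-D3(BJ)/def2-SVP and 15.5 kcal/mol at ωB97M-V/def2-TZVP. Against the geometry's own level, going from B3LYP-D3(BJ)/def2-SVP to M06-2X/6-31G(d)//B3LYP-D3(BJ)/def2-SVP, in electronic energy in the gas phase, moves the barrier, counted from the separated molecules, by 0.3 kcal/mol, which counts as about the same. For the remaining functional, going from B3LYP-D3(BJ)/def2-SVP to PBE0-D3(BJ)/def2-SVP//B3LYP-D3(BJ)/def2-SVP, in electronic energy in the gas phase, lowers the barrier, counted from the separated molecules, by 4.3 kcal/mol.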